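`C[C:1]#[N+:3][C-:2](c1ccco1)[CH:4]=[C:7](C)[CH3:6]>>C/[CH:1]=[N:3]/[C:2](c1ccco1)=[CH:4]\[C:7](C)=[CH2:6]`

`COC(=O)C[C-:2]([N+:3]#[C:1]C)[CH:4]=[C:7](C)[CH3:6]>>COC(=O)C[C:2](/[N:3]=[CH:1]/C)=[CH:4]/[C:7](C)=[CH2:6]`

The pair shown is made of two reactions of a single class: each time, from left to right as drawn, a [1,6] shift of hydrogen from a methyl group, cis to the dipole on the far carbon of the vinyl group, to the nitrile carbon of a C-vinyl nitrile ylide, giving a 2-azatriene.

The two members differ at one place: C2 bears a 2-furyl group in the 2-furyl member and a (methoxycarbonyl)methyl group in the (methoxycarbonyl)methyl member. The left-hand side of each reaction is a nitrile ylide, with a formal positive charge on N3 and a formal negative charge on C2. C2 is bonded to C4, C4 is double-bonded to C7, and C7 carries two methyl groups, one of which is C6 with H6 on it. The right-hand side of each reaction is an azatriene that has neither formal charge. In both members, the H6-C1 bond forms and the H6-C6 bond breaks. C6-C7 rises to a double bond, C7-C4 drops to a single bond, and C4-C2 rises to a double bond. The carbon-nitrogen triple bond at C1 is drawn as a double bond on the right-hand side. The changed group stands on C2 on both sides, directly on an atom whose bonds change. From C2, C1 lies two bonds away through N3, and C6 lies three bonds away through C4 and C7.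

Reactants and products keep the structures optimised at B3LYP-D3(BJ)/def2-SVP, at whichever level their energy is computed; only the level changes; the reaction energies stay electronic and in the gas phase; which member has the lower, that is the more negative, reaction energy is said only for differences above 1.0 kcal/mol; one definition serves both members: right-hand side less left-hand side, taken between the reactant and the product, each at its lowest located minimum.

At B3LYP-D3(BJ)/def2-SVP, -20.5 kcal/mol is computed as the reaction energy of the 2-furyl member, -22.9 kcal/mol as that of the (methoxycarbonyl)methyl member; the (methoxycarbonyl)methyl member's reaction energy is the lower of the two, by 2.4 kcal/mol.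

At ωB97M-V/def2-TZVP the 2-furyl member shows a reaction energy of -25.2 kcal/mol, the (methoxycarbonyl)methyl member one of -26.7 kcal/mol; the (methoxycarbonyl)methyl member's reaction energy is the lower of the two, by 1.5 kcal/mol.

On paper, the (methoxycarbonyl)methyl member's reaction forwards and the 2-furyl member's backwards add up to an exchange, whose energy is the (methoxycarbonyl)methyl member's reaction energy less the 2-furyl member's.

As the level changes, the 2-furyl member's reaction energy shifts by -4.7 kcal/mol, the (methoxycarbonyl)methyl member's by -3.8 kcal/mol; the difference reads -2.4 kcal/mol at B3LYP-D3(BJ)/def2-SVP and -1.5 kcal/mol at ωB97M-V/def2-TZVP and so changes by 0.9 kcal/mol.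

For this class the count runs over 123 pairs, which draw on 113 reactions: 0.7 kcal/mol is the median size of a difference's change, 3.7 kcal/mol that of a reaction energy's shift; in eight pairs out of ten the change is 1.2 kcal/mol or less; a lower member is named at B3LYP-D3(BJ)/def2-SVP in 88 pairs; at ωB97M-V/def2-TZVP that member stays lower in 69, gives way in none, and the call is too close in 19; the pairs counted for the class include this pair.

On a further pair from this class, the difference at B3LYP-D3(BJ)/def2-SVP is kept as the estimate at ωB97M-V/def2-TZVP, with 1.2 kcal/mol either way covering eight cases out of ten; the lower member stays the lower in 69 of 88 pairs that can be ranked; one reaction energy alone shifts by 3.7 kcal/mol in the median, at least double the 0.7 kcal/mol of a difference; the 1.2 kcal/mol reflects how the differences scatter, not how accurate either level is.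

This pair's own difference changes by 0.9 kcal/mol between the two settings, within the rule's 1.2 kcal/mol; and the (methoxycarbonyl)methyl member keeps the lower reaction energy from B3LYP-D3(BJ)/def2-SVP to ωB97M-V/def2-TZVP.

How often such an estimate holds was counted on some computed cases of the class; for further cases it may hold less often.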